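One group changes, and nothing else does. The aldehyde carries a dimethylcarbamoyl group in one member and a 3-furyl group in the other. I write out the first reaction: `O=[N+]([O-])/[CH:5]=[CH:6]/[CH:4]=[CH2:8].CN(C)C(=O)C[CH:3]=[O:1]>>CN(C)C(=O)C[C@H:3]1[CH2:8][CH:4]=[CH:6][C@@H:5]([N+](=O)[O-])[O:1]1`. The aldehyde of the second member is `O=CCc1ccoc1`, and the diene `C=C/C=C/[N+](=O)[O-]` stays the same.

I read the atoms now. C8 is the methylene end of the diene. C5 carries the nitro group. C3 and O1 are the aldehyde carbonyl. Two bonds form: C8-C3 and C5-O1. A ring of six atoms closes. C4-C6 rises to a double bond. C8-C4 and C6-C5 each drop to a single bond, and C3-O1 drops to a single bond too.

Where is the change? The varied group touches no reacting atom. A methylene carbon stands between it and C3.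

That leaves open questions. Does a group at that distance touch the barrier at all? Does it reach the new bonds? Does it reach the end of the step?

I take the barrier now, and I need the terms for it: the level is ωB97M-V/def2-TZVP//B3LYP-D3(BJ)/def2-SVP in the gas phase, the energies are given in electronic energy and a barrier is counted from the separated molecules, unless something else is named. With those terms fixed, from the dimethylcarbamoyl member to the 3-furyl member the barrier in electronic energy above the separated molecules at ωB97M-V/def2-TZVP//B3LYP-D3(BJ)/def2-SVP in the gas phase goes up by 2.7 kcal/mol, from 23.3 kcal/mol to 26.0 kcal/mol.

Now the transition states. In each member the reacting atoms form a ring of six atoms, endo. To judge the progress of each bond, I fix the terms again: the bond orders are of Wiberg's kind, in the IAO basis and the charges are IAO charges, at B3LYP-D3(BJ)/def2-SVP.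

The varied group's methylene is bonded to C3. I take C8-C3 now, then C5-O1. At the transition state of the dimethylcarbamoyl member, C8-C3 is further along than C5-O1. Does the 3-furyl member keep that order? At the transition state of the 3-furyl member, C8-C3 is further along than C5-O1.

Where on the path does the saddle point stand? The transition state is central in both members.

What about the share of bond change, the charges on the four ring-forming atoms and the evenness? The two members are about the same in the mean share of their change in bond order that the two forming bonds have made, the charge on C8, the charge on C5, the charge on C3, the charge on O1 and the synchronicity, all at the transition state.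

Where does the step end? The reaction energy in electronic energy between the separate, relaxed molecules of the two sides at ωB97M-V/def2-TZVP//B3LYP-D3(BJ)/def2-SVP in the gas phase for the dimethylcarbamoyl member, -31.6 kcal/mol, is lower than that for the 3-furyl member, -29.7 kcal/mol.

One question remains. How far does the effect hang on the method used for the energies? The barrier in electronic energy above the separated molecules at B3LYP-D3(BJ)/def2-SVP in the gas phase for the dimethylcarbamoyl member, 16.3 kcal/mol, is lower than that for the 3-furyl member, 20.1 kcal/mol.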